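`CO[C:5]([CH:1]=[CH2:8])=[CH2:9].CCOC(=O)[C:4]#[C:2]C(F)(F)F`

An ester group sits on C4 and a trifluoromethyl group on C2, the two carbons of the triple bond, while a methoxy group sits on C5, next to the methylene end C9, in `CO[C:5]([CH:1]=[CH2:8])=[CH2:9].CCOC(=O)[C:4]#[C:2]C(F)(F)F>>CCOC(=O)[C:4]1=[C:2](C(F)(F)F)[CH2:8][CH:1]=[C:5](OC)[CH2:9]1`.

As drawn, from left to right, this step is a Diels-Alder reaction with an alkyne as the dienophile.

Turning an acyl group about its bond to the alkyne carbon can give more than one saddle point, and only one of them is given here, so its barrier is not shown to be the lowest; in a check of twelve reactions of ester and ketone alkynes (b3lyp-d3bj with def2-svp, three starts each, one group turned) two or three were found, the next about as high as the lowest on ten.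

What is each molecule? On the left stands `CO[C:5]([CH:1]=[CH2:8])=[CH2:9]`, the diene, a chain of four carbons in the sequence C8, C1, C5, C9. Its two double bonds are C8-C1 and C5-C9, its single bond between them C1-C5, and C1 carries one hydrogen. Beside it stands `CCOC(=O)[C:4]#[C:2]C(F)(F)F`, the alkyne, an ethyl ester whose alkyne carbons C2 and C4 carry no hydrogen. On the right stands one molecule, `CCOC(=O)[C:4]1=[C:2](C(F)(F)F)[CH2:8][CH:1]=[C:5](OC)[CH2:9]1`, a six-membered carbocycle with the ring sequence C4, C2, C8, C1, C5, C9 and two ring double bonds.

Which bonds are new on the product side? C8-C2 forms, and C9-C4 forms. Each joins a methylene end of the diene to an alkyne carbon.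

Which bonds are gone as drawn on the left? C8-C1 drops to a single bond. C5-C9 drops to a single bond. C2-C4, a triple bond on the left, is a double bond on the right. C1-C5 rises to a double bond.

Which end goes to which alkyne carbon? As drawn, C9, the methylene on the methoxy carbon, is bonded to the ester carbon C4, and C8 is bonded to the trifluoromethyl carbon C2.

The comparison is of electronic energies in the gas phase; the two levels differ in how the energy is computed, not in the structures: the geometries are those of B3LYP-D3(BJ)/def2-SVP; reaction energies are differences between the separate, relaxed molecules of the two sides. The reaction energy of this step is -70.7 kcal/mol at M06-2X/def2-TZVP, -72.8 kcal/mol at ωB97M-V/def2-TZVP: the reaction energy shifts by -2.1 kcal/mol. Within the class, over 393 counted steps, the shift has a median of -3.6 kcal/mol, eight of ten from -4.7 kcal/mol to -2.4 kcal/mol; among those counted, this step lies over that span. Given a further step of the class, take 3.6 kcal/mol off its reaction energy at M06-2X/def2-TZVP to estimate the one at ωB97M-V/def2-TZVP, usually to within 1.2 kcal/mol (how far that span reaches from its median); that margin is on the change of level alone. This step by the rule: -70.7 kcal/mol less 3.6 kcal/mol comes to -74.3 kcal/mol; at ωB97M-V/def2-TZVP the calculation gives -72.8 kcal/mol; the difference, 1.5 kcal/mol, is outside the margin; the rule aside, 2.1 kcal/mol separates the value at M06-2X/def2-TZVP from the value at ωB97M-V/def2-TZVP.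

How often such an estimate holds was counted on some computed cases of the class; for further cases it may hold less often.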